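The reaction as drawn is `c1c(sc(c1)C(=O)/[CH:3]=[CH:4]/c1c(O)cccc1)Cl.[cH:7]1o[cH:6][cH:1][cH:8]1>>c1(C([C@@H:3]2[C@H:4]([C@H:7]3O[C@@H:6]2[CH:1]=[CH:8]3)c2ccccc2O)=O)sc(cc1)Cl`. In the substrate, C3 and C4 form the alkene. C3 is bonded to the ketone carbon, which also carries a chlorothiophene ring, and C4 carries a phenyl ring with a hydroxyl group at the ortho position. In the furan, C6 and C7 are the two carbons bonded to the ring oxygen, and C8 and C1 lie between them. In the product, C4-C7 and C3-C6 are new bonds, and the oxygen bridges C6 and C7. C3-C4, C7-C8 and C1-C6 have dropped to single bonds, and C8-C1 has risen to a double bond.

As drawn, the step is a Diels-Alder reaction.

What could the structures say about the barrier? The forecaster was shown the structures, the changing bonds, the method and the questions, but no number. The forecaster reasoned that the furan would be a poor diene because it would give up the stabilisation of its ring. It judged that a single ketone would be a weak activator of the alkene, and that conjugation with the thiophene would weaken it further. It expected the hydroxyphenyl ring on C4 to donate electron density into the enone. It also expected a cost from the lost conjugation across the alkene. The forecaster concluded that each of these factors would raise the barrier.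

What could they say about the two new bonds? The forecaster reasoned that the ketone would polarise the alkene and make C4 the electrophilic end. It mistakenly placed positive character on C7 with help from the ring oxygen, though attack through C7 leaves that character on C6 and C8. It expected negative charge to gather toward C3 and the carbonyl. The forecaster expected C4-C7 to be clearly the shorter bond at the saddle point and C3-C6 to be the longer one. It judged that the aryl group on C4 would temper this difference without reversing it.

How large is the barrier? A neural network potential named OrbMol v2 supplied both energies and geometries. The potential was fitted to ωB97M-V with def2-TZVPD. Energies and geometries both include a correction from a small network trained on similar steps at the potential's target DFT level. For the energies, the zero is the partners' complex, in gas-phase electronic energy. The calculation shows a barrier that comes to 26.2 kcal/mol. The blind guess of 28.0 kcal/mol for the barrier lies 1.8 kcal/mol over the calculated value. The energy balance of the step comes to an energy change of -0.9 kcal/mol from one end of the path to the other. Only one starting conformer and arrangement of the partners was followed.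

How far have the bonds changed at the saddle point? GFN2-xTB gave the Wiberg bond orders and the charges. The two new bonds show a C4-C7 bond order of 0.44 at the saddle and a C3-C6 bond order of 0.30. The alkene bond shows a C3-C4 bond order of 1.35. The carbon bonds of the furan ring show a C7-C8 bond order of 1.27, a C8-C1 bond order of 1.57 and a C1-C6 bond order of 1.31.

How long are the new bonds? The finished bonds stand at a C4-C7 distance of 1.57 Å at the path's product end and a C3-C6 distance of 1.58 Å at the path's product end. The saddle point shows C4-C7 at 1.99 Å. The guess of 1.99 Å for C4-C7 is exactly the calculated value. Its partner bond shows a C3-C6 distance of 2.22 Å in the transition structure. The forecast of 2.40 Å for C3-C6 is 0.18 Å longer than the calculated value. The carbonyl group on the alkene lies under the diene (endo), and the other approach is not told here.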